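`C[N:8]([C:5](c1cccnc1)=[O:9])[Si:6](C)(C)C`

Both substrates carry a trimethylsilyl group and a methyl group on the amide nitrogen N8, and N8 is bonded to the carbonyl carbon C5, which bears the oxygen O9. The 3-pyridyl member is drawn as `C[N:8]([C:5](c1cccnc1)=[O:9])[Si:6](C)(C)C>>C/[N:8]=[C:5](\c1cccnc1)[O:9][Si:6](C)(C)C`, and the 1,3-dioxolan-2-yl member as `C[N:8]([C:5](C1OCCO1)=[O:9])[Si:6](C)(C)C>>C/[N:8]=[C:5](\C1OCCO1)[O:9][Si:6](C)(C)C`. In each, the Si6-O9 bond forms and the Si6-N8 bond breaks in the same step. The N8-C5 bond rises to a double bond, and the C5-O9 bond drops to a single bond. The group that varies sits directly on C5, an atom whose two bonds to N8 and O9 both change order. The 3-pyridyl group is a ring of six atoms, one of them nitrogen, and the 1,3-dioxolan-2-yl group is a ring of five atoms, attached through the carbon that bears both ring oxygens.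

From the structures one would expect the two oxygens of the 1,3-dioxolan-2-yl group to pull electron density out of the carbonyl, and O9 would then be a poorer donor toward silicon. The forecaster reasoned that this group would offer no conjugation in return. The forecaster pictured the flat 3-pyridyl ring conjugating with C5, and it thought that the two end forms and the transition state between them would all share that stabilization. The forecaster concluded that the 3-pyridyl member would have the lower barrier, and it guessed a size for the gap.

Barriers are counted from the reactant at its lowest located minimum; unless something else is named they are given in electronic energy, in the gas phase, at ωB97M-V/def2-TZVP//B3LYP-D3(BJ)/def2-SVP. The blind forecast that the 3-pyridyl member would have the lower barrier holds: the barrier in electronic energy above the reactant at its lowest located minimum at ωB97M-V/def2-TZVP//B3LYP-D3(BJ)/def2-SVP in the gas phase for the 3-pyridyl member, 15.0 kcal/mol, is lower than that for the 1,3-dioxolan-2-yl member, 16.9 kcal/mol. On the size of the difference, the blind forecast of 2.0 kcal/mol for the gap by which the 3-pyridyl member would lie below the other, both barriers taken in electronic energy above the reactant at its lowest located minimum at ωB97M-V/def2-TZVP//B3LYP-D3(BJ)/def2-SVP in the gas phase, came out 0.1 kcal/mol too large, which counts as a hit. With the group on C5 as the one variable, the barrier in electronic energy above the reactant at its lowest located minimum at ωB97M-V/def2-TZVP//B3LYP-D3(BJ)/def2-SVP in the gas phase of the 1,3-dioxolan-2-yl member lies 1.9 kcal/mol above that of the 3-pyridyl member.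

The transition state of each member comes next. Si6 is joined to N8 in the reactant and to O9 in the product, and each of these two atoms is bonded to C5. The varied group is attached to none of Si6, N8 and O9. Charges are IAO charges and bond orders are Wiberg bond orders in the IAO basis, at B3LYP-D3(BJ)/def2-SVP. How long is Si6-O9, the bond that forms, then Si6-N8, the bond that breaks, and what charge sits on Si6, N8 and O9? At the silicon centre, the two members are about the same in the Si6-O9 distance, the Si6-N8 distance, the charge on Si6, the charge on N8 and the charge on O9, all at the transition state. Where along the path does each saddle point lie? In the calculation, the transition state is central in both members.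

Where does the step end? For the two products, the reaction energy in electronic energy between the separate, relaxed molecules of the two sides at ωB97M-V/def2-TZVP//B3LYP-D3(BJ)/def2-SVP in the gas phase for the 1,3-dioxolan-2-yl member, 2.9 kcal/mol, is higher than that for the 3-pyridyl member, 1.8 kcal/mol. How far does the gap hang on the method? The barrier in electronic energy above the reactant at its lowest located minimum at B3LYP-D3(BJ)/def2-SVP in the gas phase for the 1,3-dioxolan-2-yl member, 18.8 kcal/mol, is higher than that for the 3-pyridyl member, 16.8 kcal/mol.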